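`C[C:4](C[NH:1][CH:3]=O)=[CH2:5]`

Which bonds must you make and break here, and what becomes of C4-C5? Read C3-C5, N1-C4 and N1-C3 off the reaction as drawn: `C[C:4](C[NH:1][CH:3]=O)=[CH2:5]>>C[C@:4]1([CH2:5][CH:3]=O)C[NH:1]1`. What changes in this step is this: a carbon-carbon bond forms, a carbon-nitrogen bond forms, a carbon-nitrogen bond breaks and a carbon-carbon double bond becomes a single bond; the class of this step holds steps that start from one molecule, taken from two public data sets and computed anew, that share one pattern of such changes with it. The class takes in which changing bonds share an atom and leaves out all else in a structure; in size the members go up to 10 non-hydrogen atoms.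

What do you have at the start? One open-chain molecule, a formamide with an alkene in the side chain on its nitrogen. Look at N1: it bears one hydrogen, the formyl carbon C3 and a methylene group that links it to C4. C3 bears one hydrogen and a double bond to oxygen. C4 is the inner alkene carbon and also bears a methyl group, while C5 is the terminal alkene carbon with two hydrogens. Now take the changes by label. N1-C3 breaks, and C3-C5 forms, which moves the formyl carbon from nitrogen to the terminal carbon. N1-C4 forms, and C4-C5 drops to a single bond. At the saddle point the reacting atoms form a ring of four atoms. What is new in the product? It is an aziridine, a three-membered ring of one nitrogen and two carbons. N1 now bears its hydrogen and two ring carbons, C4 bears the methyl group and C5, and C5 is a methylene group joining C4 to C3, now an aldehyde carbon.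

Geometries from B3LYP-D3(BJ)/def2-SVP; on them electronic energies in the gas phase, barriers from the minimum at the reactant end of the path. Between M06-2X/def2-TZVP and ωB97M-V/def2-TZVP this step's barrier moves by -0.8 kcal/mol: from 70.7 kcal/mol to 69.9 kcal/mol. The 182 steps of its class computed alike show -1.1 kcal/mol in the median for that change, eight of ten between -2.2 kcal/mol and -0.2 kcal/mol: this step lies inside that span. The barrier at M06-2X/def2-TZVP with the class's median added came within 1.1 kcal/mol of the barrier at ωB97M-V/def2-TZVP in eight of ten or more of these steps: allow for as much on a next step of the class. If nothing is added, this step's barrier at M06-2X/def2-TZVP is 0.8 kcal/mol off the one at ωB97M-V/def2-TZVP; the sum with the median, 69.6 kcal/mol, is 0.3 kcal/mol off, within the allowance. This step is itself among the 182 steps counted.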